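Student: when somebody quotes the barrier of this rearrangement, which number do they mean?

Start with the molecule, `CN(C)[C:5]([O:8][C@@H:1](OC(F)(F)F)[CH:3]=[CH2:4])=[CH2:2]`. C5 carries a dimethylamino group, a methylene end C2 and the oxygen O8. O8 is bonded to C1, and C1 bears a trifluoromethoxy group and the vinyl unit made of C3 and C4. On the way to `CN(C)[C:5](=[O:8])[CH2:2][CH2:4]/[CH:3]=[CH:1]/OC(F)(F)F`, C2-C4 forms and O8-C1 breaks. C5-O8 rises to a double bond and C1-C3 rises to a double bond, while C2-C5 drops to a single bond and C3-C4 drops to a single bond. The reacting atoms form a ring of six atoms at the transition state, a chair.

What would one say from the structures alone? The forecaster reasoned that the dimethylamino group pushes electron density toward C2 and steadies the growing carbonyl at C5, so the barrier should lie below that of a bare allyl vinyl ether. It thought the oxygen substituent on C1 would help the breaking bond mildly, and it thought the trifluoromethyl group would blunt that help. For the reaction energy, the forecaster argued that a weak carbon-oxygen single bond and a carbon-carbon pi bond would be traded for a strong amide carbonyl and a carbon-carbon single bond, so energy should be released.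

Now the convention: the level is ωB97M-V/def2-TZVP//B3LYP-D3(BJ)/def2-SVP in the gas phase and the energies are given in electronic energy, unless something else is named; a barrier is counted from the reactant at its lowest located minimum. For this saddle point the calculation finds a 24.4 kcal/mol barrier in electronic energy above the reactant at its lowest located minimum at ωB97M-V/def2-TZVP//B3LYP-D3(BJ)/def2-SVP in the gas phase. The blind forecast of 22.0 kcal/mol for the barrier in electronic energy above the reactant at its lowest located minimum at ωB97M-V/def2-TZVP//B3LYP-D3(BJ)/def2-SVP in the gas phase came out 2.4 kcal/mol too low. Across the whole step the result is a reaction energy in electronic energy between the separate, relaxed molecules of the two sides at ωB97M-V/def2-TZVP//B3LYP-D3(BJ)/def2-SVP in the gas phase that comes to -29.7 kcal/mol. On that energy, the blind forecast of -22.0 kcal/mol for the reaction energy in electronic energy between the separate, relaxed molecules of the two sides at ωB97M-V/def2-TZVP//B3LYP-D3(BJ)/def2-SVP in the gas phase came out 7.7 kcal/mol too high.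

Next, the starting point of the count. Counting from the other starting point gives a 24.4 kcal/mol barrier in electronic energy above the minimum at the reactant end of the path at ωB97M-V/def2-TZVP//B3LYP-D3(BJ)/def2-SVP in the gas phase.

Finally, the level of theory on fixed geometries: with the saddle point and the minima on both sides kept as optimised at B3LYP-D3(BJ)/def2-SVP, the barrier in electronic energy above the reactant at its lowest located minimum in the gas phase comes to 19.5 kcal/mol at B3LYP-D3(BJ)/def2-SVP, 18.7 kcal/mol at B3LYP-D3(BJ)/def2-TZVP, 19.4 kcal/mol at PBE0-D3(BJ)/def2-TZVP and 24.4 kcal/mol at ωB97M-V/def2-TZVP. Against the geometry's own level, going from B3LYP-D3(BJ)/def2-SVP to B3LYP-D3(BJ)/def2-TZVP//B3LYP-D3(BJ)/def2-SVP, in electronic energy in the gas phase, moves the barrier, counted from the reactant at its lowest located minimum, by 0.8 kcal/mol, which counts as about the same. Likewise, going from B3LYP-D3(BJ)/def2-SVP to PBE0-D3(BJ)/def2-TZVP//B3LYP-D3(BJ)/def2-SVP, in electronic energy in the gas phase, moves the barrier, counted from the reactant at its lowest located minimum, by 0.1 kcal/mol, which counts as about the same.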